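`[N-:1]=[N+:6]=[O:4].CC(C)(C)[CH:8]=[CH2:5]>>CC(C)(C)[C@H:8]1[N:1]=[N:6][O:4][CH2:5]1`

`[N-:1]=[N+:6]=[O:4].COC(=O)O[CH:8]=[CH2:5]>>COC(=O)O[C@H:8]1[N:1]=[N:6][O:4][CH2:5]1`

Each of the two reactions drawn here, read from left to right, is a 1,3-dipolar cycloaddition of nitrous oxide to an alkene.

Both reactions start from the same nitrous oxide, a chain of three atoms, N1, N6 and O4, with N6 in the middle. As drawn, N6 carries a formal plus charge and N1 a formal minus charge. Both alkenes also end the same way: a methylene carbon, C5, double-bonded to C8, which carries one hydrogen. The bond changes are shared as well. The O4-C5 bond forms at one end of the chain, and the N1-C8 bond forms at the other. Nothing breaks outright as drawn: O4-N6 drops to a single bond, and C5-C8 drops to a single bond.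

The one thing changed is the group on C8, an atom that takes a new bond itself. In the tert-butyl member, that group is a carbon bearing three methyl groups, attached to C8 through that carbon. In the methoxycarbonyloxy member, it is attached to C8 through oxygen, and that oxygen leads on to a carbonyl carbon bearing a methoxy group. Each product is a five-membered ring of two carbons, two nitrogens and one oxygen, running C8, N1, N6, O4, C5 and back to C8. N1 and N6 share a double bond in the ring, and the varied group stands on C8.

No structure is optimised anew in the solvent model: the geometries are the gas-phase ones; the barriers are given in electronic energy, all of them at B3LYP-D3(BJ)/def2-SVP; which barrier is the lower is said only for gaps over 1.0 kcal/mol; the zero of both barriers is the separated molecules.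

In the gas phase, the tert-butyl member has a barrier of 23.6 kcal/mol and the methoxycarbonyloxy member one of 28.1 kcal/mol: the tert-butyl member has the lower barrier, by 4.5 kcal/mol.

In a conductor-like polarizable continuum model of toluene the calculation gives 23.8 kcal/mol for the tert-butyl member and 28.1 kcal/mol for the methoxycarbonyloxy member; the tert-butyl member's is the lower by 4.3 kcal/mol.

The barriers move by +0.2 kcal/mol for the tert-butyl member and by 0.0 kcal/mol for the methoxycarbonyloxy member between the gas phase and the conductor-like model of toluene: the gap (the methoxycarbonyloxy member's barrier less the tert-butyl member's) goes from +4.5 kcal/mol to +4.3 kcal/mol and so moves by 0.2 kcal/mol.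

Over 214 counted pairs, made of 201 reactions of this class, by size, the median move is 0.2 kcal/mol for a barrier and 0.2 kcal/mol for a gap, and eight gaps of ten move by 0.5 kcal/mol or less; counted over the 120 pairs whose gap is called in the gas phase: the same order in the conductor-like model of toluene in 114, the other order in none, too close to call in 6; this pair is one of those counted.

When a further pair of the class is taken up, the gap in the conductor-like model of toluene is usually found within 0.5 kcal/mol of the gap in the gas phase; a barrier's own median move, 0.2 kcal/mol, does not exceed a gap's 0.2 kcal/mol; these numbers are on the change of medium alone, not on how true the continuum model is.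

For this pair the gap's move is 0.2 kcal/mol: within the 0.5 kcal/mol that covers eight cases of ten; the pair's order holds: the tert-butyl member has the lower barrier in the gas phase and in the conductor-like model of toluene.

How often such an estimate holds was counted on some computed cases of the class; for further cases it may hold less often.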